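`C/[CH:6]=[CH:2]/[CH:3]=[CH2:1].N#CCOC(=O)[CH:7]=[CH2:4]`

We start at C6, the one position that changes, and we try four groups there: methyl, bromo, fluoro and trifluoromethyl. On the board the four dienes are `C=C/C=C/C`, `C=C/C=C/Br`, `C=C/C=C/F` and `C=C/C=C/C(F)(F)F`, and each of them meets the same partner, `C=CC(=O)OCC#N`. Let us write one member out in full, with its labels: `C/[CH:6]=[CH:2]/[CH:3]=[CH2:1].N#CCOC(=O)[CH:7]=[CH2:4]>>C[C@H:6]1[CH:2]=[CH:3][CH2:1][C@H:7](C(=O)OCC#N)[CH2:4]1`. The other three carry the same labels on the reacting atoms.

What do all four share? Two new bonds form, C1-C7 and C6-C4, and the reacting atoms make a ring of six atoms at the transition state. C3-C2 rises to a double bond, while C1-C3, C2-C6 and C7-C4 each drop to a single bond. The product holds one ring of six carbon atoms. C1 is the methylene end of the diene, and it pairs with C7, the carbon that bears the ester group. C6 pairs with C4, the methylene end of the partner. The ester group, with the cyano group on its alcohol part, stays the same throughout.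

What differs sits directly on a reacting atom. As drawn, the four groups make two pairs: the methyl and trifluoromethyl members attach a carbon atom to C6, and the bromo and fluoro members attach a halogen atom to it. Everything else on the board is common to all of them.

So we have some open questions. How high is the barrier in each member? Does the carbon pair part from the halogen pair? And which other quantity changes from member to member?

For the energies, the level is ωB97M-V/def2-TZVP//B3LYP-D3(BJ)/def2-SVP in the gas phase and the energies are given in electronic energy, unless something else is named; a barrier is counted from the separated molecules. The members are compared by their exo transition states, and the endo ones are left out. We set the four climbs side by side, in rising order of the barrier in electronic energy above the separated molecules at ωB97M-V/def2-TZVP//B3LYP-D3(BJ)/def2-SVP in the gas phase: the fluoro member, 15.8 kcal/mol, and the methyl member, 15.9 kcal/mol, and the bromo member, 16.0 kcal/mol, and the trifluoromethyl member, 16.0 kcal/mol, about the same. The series spans a range of 0.2 kcal/mol between the lowest and the highest value of the barrier in electronic energy above the separated molecules at ωB97M-V/def2-TZVP//B3LYP-D3(BJ)/def2-SVP in the gas phase in the series.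

Now the reaction energies, taken down the board. We begin with a reaction energy for the methyl member of -45.8 kcal/mol in electronic energy between the separate, relaxed molecules of the two sides at ωB97M-V/def2-TZVP//B3LYP-D3(BJ)/def2-SVP in the gas phase. Under it goes a reaction energy for the bromo member of -49.8 kcal/mol in electronic energy between the separate, relaxed molecules of the two sides at ωB97M-V/def2-TZVP//B3LYP-D3(BJ)/def2-SVP in the gas phase. Then comes a reaction energy for the fluoro member of -49.1 kcal/mol in electronic energy between the separate, relaxed molecules of the two sides at ωB97M-V/def2-TZVP//B3LYP-D3(BJ)/def2-SVP in the gas phase. The fourth line is a reaction energy for the trifluoromethyl member of -48.7 kcal/mol in electronic energy between the separate, relaxed molecules of the two sides at ωB97M-V/def2-TZVP//B3LYP-D3(BJ)/def2-SVP in the gas phase.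

Next we look at the saddle point itself, and a word on terms comes in here: by bond order is meant the Wiberg bond order in the IAO basis, by charge the IAO charge, at B3LYP-D3(BJ)/def2-SVP. Where on the path does it stand? In the calculation, the transition state is early in all four members. And how do the two new bonds share the work? We go through the members in turn. C1-C7 has made 28% of its change in bond order at the transition state of the methyl member, and C6-C4 has made 43% of its change in bond order. C6-C4 is further along than C1-C7 at the transition state of the methyl member. For the bromo member, C1-C7 has made 28% of its change in bond order at the transition state of the bromo member, and C6-C4 has made 42% of its change in bond order. With fluoro on the board, C1-C7 has made 27% of its change in bond order at the transition state of the fluoro member, and C6-C4 has made 42% of its change in bond order. C6-C4 is further along than C1-C7 at the transition state of the fluoro member. For the trifluoromethyl member, C1-C7 has made 27% of its change in bond order at the transition state of the trifluoromethyl member, and C6-C4 has made 42% of its change in bond order.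

That leaves the atom that carries the group. What charge does C6 hold at the saddle point in each member? In rising order of the charge on C6 at the transition state: the bromo member, -0.17 e, and the trifluoromethyl member, -0.17 e, about the same; the methyl member, -0.08 e; the fluoro member, 0.19 e.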